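Given `CC(C)[C:8]([C:4](C)=[O:7])=[C:6]=[O:1].C[C:3]#[CH:10]>>CC(C)[c:8]1[c:4](C)[o:7][cH:10][c:3](C)[c:6]1=[O:1]`, the forecaster thought at once that the ketene carbon C6 should be strongly electrophilic and open to attack. The step drawn here, read from left to right, is a [4+2] cycloaddition of an alpha-oxoketene with an alkyne to a 4H-pyran-4-one. Partner A is `C[C:4](=[O:7])[C:8](=[C:6]=[O:1])C(C)C`, which bears O1, C4, C6, O7 and C8, and partner B is `[CH:10]#[C:3]C`, which bears C3 and C10.

Take a moment with the drawing. In partner A, C8 carries the isopropyl group and is joined to two neighbours: C4, which carries a methyl group and the carbonyl oxygen O7, and C6, the ketene carbon with its oxygen O1. In partner B, C3 carries the methyl group and C10 carries the terminal hydrogen. Which bonds must form? Two of them: O7-C10 and C6-C3. The product is a six-membered ring that holds one oxygen, and the triple bond of the alkyne stands there as a ring double bond.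

What about the oxygen end of the new ring? The forecaster reasoned that O7 was a weak nucleophile and that C10 was poorly polarized toward accepting it. The O7-C10 distance should therefore be noticeably longer than the C6-C3 distance at the transition state.

And how hard should the climb be? The forecaster argued that the linear alkyne had to bend and that its triple bond was hard to distort. It reasoned that partner B carried no activating group, and that this would weigh on the barrier even from the preformed complex. The forecaster judged partner A to be a reactive cumulated diene. It argued that a strongly downhill ring closure would pull the transition state toward the middle. It expected a central transition state. The forecaster concluded with a figure for the barrier and a distance for each new bond.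

Now to the calculation, starting with geometry. Bond orders are Wiberg bond orders in the IAO basis and charges are IAO charges, at B3LYP-D3(BJ)/def2-SVP. How close do the two carbons get? The optimised saddle point has a C6-C3 distance of 2.08 Å at the transition state. The forecast of 2.15 Å for C6-C3 was 0.07 Å too long, which counts as a hit. And the oxygen end? Here the saddle point has an O7-C10 distance of 2.17 Å. For this bond, the forecast of 2.40 Å for O7-C10 was 0.23 Å too long. At the close of the path you find a C6-C3 distance of 1.47 Å at the product end of the path, beside an O7-C10 distance of 1.35 Å.

How far have the bonds come at the saddle point? The bond order of C6-C3 at the transition state, 0.34, is larger than that of O7-C10, 0.21. Around them, the same structure has C4-C8 with a bond order of 1.23 at the transition state, C8-C6 with a bond order of 1.40 and C10-C3 with a bond order of 2.44. Along the path the bonds change in one stage. Now put this on a scale from reactant to product. C6-C3 stands at 32% of its change in bond order at the transition state, and O7-C10 stands at 18% of its change in bond order. The two forming bonds have made 25% of their change in bond order on average, with a synchronicity of 0.72 at the transition state. The blind forecast that the transition state would be central does not hold: the transition state is early.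

Which way does charge move on the way up? Partner B has given up 0.15 e of charge at the transition state, and partner A has taken up 0.15 e of charge at the transition state. What do the frontier orbitals say? The gap from the HOMO of partner B to the LUMO of partner A at B3LYP-D3(BJ)/def2-SVP, 5.9 eV, is smaller than the gap from the HOMO of partner A to the LUMO of partner B at B3LYP-D3(BJ)/def2-SVP, 8.0 eV.

Now for energies. What follows is free energy (low modes after Grimme, 1 atm) at ωB97M-V/def2-TZVP on geometries from B3LYP-D3(BJ)/def2-SVP in the gas phase wherever nothing else is named, with each barrier counted from the complex of the two partners. What does it cost to bring the two partners into their transition-state shapes, and what comes back as they interact? The electronic distortion energy of partner A at B3LYP-D3(BJ)/def2-SVP in the gas phase, 20.8 kcal/mol, is larger than that of partner B, 10.7 kcal/mol. Against that stands an electronic interaction energy of -11.2 kcal/mol between the two distorted partners at the transition state at B3LYP-D3(BJ)/def2-SVP in the gas phase. Where does the path end? The step closes with a reaction energy in free energy (low modes after Grimme, 1 atm) between the minima at the two ends of the path at ωB97M-V/def2-TZVP//B3LYP-D3(BJ)/def2-SVP in the gas phase that comes to -45.8 kcal/mol.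

That leaves the climb from the complex itself. How high is it? In the calculation, with the saddle point and the minima on both sides kept as optimised at B3LYP-D3(BJ)/def2-SVP, the barrier in free energy (low modes after Grimme, 1 atm) above the complex of the two partners in the gas phase comes to 25.3 kcal/mol at B3LYP-D3(BJ)/def2-SVP, 24.4 kcal/mol at PBE0-D3(BJ)/def2-SVP, 26.5 kcal/mol at PBE0-D3(BJ)/def2-TZVP, 32.4 kcal/mol at ωB97X-D/6-311+G(d,p) and 31.8 kcal/mol at ωB97M-V/def2-TZVP. The blind forecast of 27.0 kcal/mol for the barrier in free energy (low modes after Grimme, 1 atm) above the complex of the two partners at ωB97M-V/def2-TZVP//B3LYP-D3(BJ)/def2-SVP in the gas phase was 4.8 kcal/mol too low.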